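Looking at `C1COC([c:5]2[n:10][n:2][cH:8][n:7][n:11]2)O1.[CH:3]#[CH:9]>>C1COC([C@:5]23[N:10]=[N:2][C@H:8]([N:7]=[N:11]2)[CH:3]=[CH:9]3)O1`, what do the two bonds that have to be made, C8-C3 and C5-C9, do to the rest of the drawing?

The step drawn here, read from left to right, is a Diels-Alder reaction of an azine with an alkyne.

On the left stands `[cH:8]1[n:2][n:10][c:5](C2OCCO2)[n:11][n:7]1`, a six-membered ring of two carbons and four nitrogens, with C5, N10, N2, C8, N7 and N11 in that order round it. Beside it stands acetylene, `[CH:3]#[CH:9]`, whose carbons are C3 and C9. C5 carries a five-membered ring of two oxygens and three carbons, attached through the carbon that lies between the two oxygens. C8 carries a hydrogen, and C3 and C9 carry one hydrogen each.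

The new bonds C8-C3 and C5-C9 tie the two ring carbons to the two alkyne carbons. As drawn, no pair of bonded atoms comes apart. C8-N7, C8-N2, N11-C5 and N10-C5 each drops to a single bond. N7-N11 and N2-N10 each rises to a double bond. C3-C9, a triple bond in acetylene, stands as a double bond on the product side. The product, `[CH:3]1=[CH:9][C@:5]2(C3OCCO3)[N:11]=[N:7][C@H:8]1[N:2]=[N:10]2`, is a bicycle with C5 and C8 as its bridgeheads, linked through N10 and N2, through N11 and N7, and through C9 and C3.

All energies are electronic energies in the gas phase; one set of geometries, optimised at B3LYP-D3(BJ)/def2-SVP, serves both levels; each reaction energy is taken between the separate, relaxed molecules of the two sides. At M06-2X/def2-TZVP this step's reaction energy is -40.7 kcal/mol; at ωB97M-V/def2-TZVP it is -42.7 kcal/mol: the reaction energy shifts by -2.0 kcal/mol. Among the 182 steps counted for this class, the median shift is -3.1 kcal/mol and eight of ten fall between -4.0 kcal/mol and -2.2 kcal/mol; this step, one of those counted, lies over that span. For a further step of this class, the class's rule gives that step's reaction energy at ωB97M-V/def2-TZVP as the one at M06-2X/def2-TZVP less 3.1 kcal/mol, allowing 0.9 kcal/mol (how far that span reaches from its median); such a margin covers the move from one level to the other and says nothing of the error left at the second. This step by the rule: -40.7 kcal/mol less 3.1 kcal/mol comes to -43.8 kcal/mol; at ωB97M-V/def2-TZVP the calculation gives -42.7 kcal/mol; the difference, 1.1 kcal/mol, is outside the margin; taken over unchanged, the value at M06-2X/def2-TZVP would lie 2.0 kcal/mol from the one at ωB97M-V/def2-TZVP.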